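Seeing `C[S@@:1](=[O:8])[C@@:2](C)(CCc1ccco1)[CH3:6]>>C[S:1][OH:8].C[C:2](CCc1ccco1)=[CH2:6]`, the eye goes straight to O8 on S1 and to H6 on C6, two atoms of one molecule that the drawing joins in a new bond. The step drawn here, read from left to right, is a sulfoxide syn elimination. The reactant `C[S@@](=O)C(C)(C)CCc1ccco1` gives two products, `C[S:1][OH:8]` and `[CH2:6]=[C:2](C)CCc1ccco1`. S1 carries a methyl group, O8 and C2. C2 bears no hydrogen: its neighbours are S1, a methyl group, C6 and a two-carbon chain that ends in the furan ring. C6 is a methyl carbon in the reactant, with H6 among its three hydrogens. H6-O8 forms, while H6-C6 and C2-S1 break. S1 stays bonded to O8 and its methyl group in `C[S:1][OH:8]`, where S1-O8 has dropped from a double to a single bond and the former H6 sits on O8. The double bond of `[CH2:6]=[C:2](C)CCc1ccco1` lies between C2 and C6.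

The forecaster reasoned that O8 would reach back over C2-S1 and pick up H6 from C6. The forecaster assumed that proton transfer and carbon-sulfur cleavage would happen in one motion. The forecaster judged that a tertiary carbon-sulfur bond would be long and weak to begin with. The forecaster reasoned that the disubstituted alkene developing at C2 would help push the sulfur off. These features should lower the barrier relative to primary or secondary cases. At the transition state the forecaster expected C2-S1 to be stretched well beyond its resting length. It reasoned that sulfur departure would be the main event. H6 should stand roughly midway between C6 and O8, and H6-C6 should be lengthened to match. The forecaster concluded that a proton in mid-transfer beside a stretched carbon-sulfur bond would make the transition state central.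

The computed path can now speak, beginning with the carbon-hydrogen bond that has to give way. The calculation has H6-C6 measuring 1.10 Å at the reactant end of the path and H6-C6 measuring 1.31 Å at the transition state. The forecast of 1.35 Å for H6-C6 is 0.04 Å longer than the calculated value and counts as a hit. The bond from C2 to sulfur is the next length to look at. The optimised structures have C2-S1 measuring 1.91 Å at the reactant end of the path and C2-S1 measuring 2.53 Å at the transition state. The forecast of 2.45 Å for C2-S1 is 0.08 Å shorter than the calculated value and counts as a hit. On the oxygen side, H6 has a partner to reach. Computed distances here are H6-O8 measuring 1.30 Å and H6-O8 measuring 0.98 Å at the product end of the path.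

Energies are the next question. Energies are given in free energy (low modes after Grimme, 1 atm) at ωB97M-V/def2-TZVP//B3LYP-D3(BJ)/def2-SVP in the gas phase and a barrier is counted from the reactant at its lowest located minimum, unless something else is named. For the whole step the calculation arrives at a reaction energy that comes to 1.0 kcal/mol in free energy (low modes after Grimme, 1 atm) between the separate, relaxed molecules of the two sides at ωB97M-V/def2-TZVP//B3LYP-D3(BJ)/def2-SVP in the gas phase. Continuum surroundings are a side question. The barrier, counted from the reactant at its lowest located minimum, rises by 2.0 kcal/mol on the way from the gas phase into a conductor-like polarizable continuum model of acetonitrile, at B3LYP-D3(BJ)/def2-SVP, in electronic energy. The barrier, counted from the reactant at its lowest located minimum, moves by 0.7 kcal/mol on the way from the gas phase into the SMD (solvation model based on density) continuum model of acetonitrile, at B3LYP-D3(BJ)/def2-SVP, in electronic energy: the two values count as about the same. The free-energy climb to the saddle point comes next. With the saddle point and the minima on both sides kept as optimised at B3LYP-D3(BJ)/def2-SVP, the barrier in free energy (low modes after Grimme, 1 atm) above the reactant at its lowest located minimum in the gas phase comes to 18.8 kcal/mol at B3LYP-D3(BJ)/def2-SVP, 24.9 kcal/mol at M06-2X/6-311+G(d,p), 26.0 kcal/mol at M06-2X/6-31G(d), 28.4 kcal/mol at ωB97X-D/def2-TZVP and 30.0 kcal/mol at ωB97M-V/def2-TZVP. The blind forecast of 29.0 kcal/mol for the barrier in free energy (low modes after Grimme, 1 atm) above the reactant at its lowest located minimum at ωB97M-V/def2-TZVP//B3LYP-D3(BJ)/def2-SVP in the gas phase lies 1.0 kcal/mol under the calculated value and counts as a hit.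

What remains is the look of the saddle point, and lengths alone leave that open. By bond order is meant the Wiberg bond order in the IAO basis, by charge the IAO charge, at B3LYP-D3(BJ)/def2-SVP. The three bonds marked for change stand there with H6-C6 with a bond order of 0.50 at the transition state, H6-O8 with a bond order of 0.39 and C2-S1 with a bond order of 0.34. The carbon-carbon bond that ends up double shows C6-C2 with a bond order of 1.34. The bond order of H6-C6 at the transition state, 0.50, is larger than that of C2-S1, 0.34. Charge shifts across the same atoms. Sulfur shows a charge of 1.00 e on S1 at the reactant end of the path and then a charge of 0.57 e on S1 at the transition state. Oxygen shows a charge of -0.88 e on O8 at the reactant end of the path and then a charge of -0.70 e on O8 at the transition state. The transferring hydrogen shows a charge of 0.15 e on H6 at the reactant end of the path and then a charge of 0.23 e on H6 at the transition state. The two alkene carbons follow the same reading: a charge of -0.06 e on C2 at the reactant end of the path and then a charge of 0.08 e on C2 at the transition state, a charge of -0.39 e on C6 at the reactant end of the path and then a charge of -0.43 e on C6 at the transition state.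

How far each bond has come is the last measure. The path has a single stage. Along the path H6-C6 and H6-O8 change together, and at the transition state, H6-C6 and H6-O8 are about equally far along. H6-O8 has covered 47% of the way to its product bond order at the transition state; H6-C6 has covered 49% of the way to its product bond order; C2-S1 has covered 58% of the way to its product bond order. On average the three forming and breaking bonds stand at 51% of their change in bond order. The blind forecast that the transition state would be central holds: the saddle point is central.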